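The reaction `Cl[C:6]1=[CH:9]C[CH:4]=[CH:5]1.C1CC[C:2](=[S:1])CC1>>Cl[C:6]1=[CH:5][C@H:4]2C[C@@H:9]1[S:1][C:2]21CCCCC1` calls for the making of C4-C2 and C9-S1. The step drawn here, read from left to right, is a hetero-Diels-Alder reaction of a diene with a thiocarbonyl compound. The diene is a cyclopentadiene: a five-membered ring of C4, C5, C6, C9 and one methylene carbon, with double bonds C4-C5 and C6-C9 joined through C5-C6. Chlorine sits on C6, an inner carbon of the diene, and C5 carries one hydrogen. The diene termini, C4 and C9, each carry one hydrogen and are both bonded to the methylene carbon. The second molecule is cyclohexanethione, in which C2 is doubly bonded to S1 and flanked by two methylene groups of a six-membered carbon ring. In the same step as the two new bonds, C4-C5 and C6-C9 each drop to a single bond, C5-C6 rises to a double bond, and C2-S1 drops to a single bond. The product holds a new six-membered ring of C4, C5, C6, C9, S1 and C2, bridged between C4 and C9 by the methylene carbon. In it, S1 links C9 to C2, and C2 is the spiro atom shared with the cyclohexane ring. The two barriers told here count from the separated molecules; in this class two molecules meet at the saddle point; all at B3LYP-D3(BJ)/def2-SVP, geometries and harmonic frequencies too, as ideal gases at 298.15 K and 1 atm each. To the electronic barrier are added the changes in zero-point energy and thermal enthalpy and the entropy term, which is minus the temperature times the change in entropy. On this step a correction of +15.3 kcal/mol links the electronic barrier, 3.9 kcal/mol, to the barrier in free energy, 19.2 kcal/mol. The entropy term alone comes to +14.3 kcal/mol: at the saddle point two molecules move as one unit, and free motion has turned into vibration. Four in five corrections among 148 counted steps of this class fall between +13.8 kcal/mol and +15.8 kcal/mol; the median is +14.7 kcal/mol; the step told here lies inside that range. Once 14.7 kcal/mol was added, the electronic barrier came within the margin, 1.1 kcal/mol, of the barrier in free energy in at least four of five counted steps; estimate a further step likewise. 3.9 kcal/mol plus 14.7 kcal/mol makes 18.6 kcal/mol; computed: 19.2 kcal/mol; the gap, 0.6 kcal/mol, lies inside the margin.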